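Two bonds have to form between `C/[N+:8]([CH2-:1])=[CH:4]\C` and `C[C:5](C)=[CH:3]CC#N`, and the pairing is open: C4-C5 with C1-C3, or C4-C3 with C1-C5. Nothing is drawn as breaking. C4-N8 drops to a single bond, and C5-C3 drops to a single bond. I write one route out in full: `C/[N+:8]([CH2-:1])=[CH:4]\C.C[C:5](C)=[CH:3]CC#N>>C[N:8]1[CH2:1][C@H:3](CC#N)[C:5](C)(C)[C@H:4]1C`. Now I read the atoms. C1 is a methylene end on N8. C4 carries a methyl group. C5 carries two methyl groups. C3 carries the cyanomethyl group. Either pairing closes a ring of five atoms with N8 in it.

That gives me the fork. Pairing C4 with C5 gives path 2 and path 1, and these two go by different names. Path 2 is exo and ends at `C[C@H:4]1[N:8](C)[CH2:1][C@H:3](CC#N)[C:5]1(C)C`. Path 1 is endo and ends at `C[C@H:4]1[N:8](C)[CH2:1][C@@H:3](CC#N)[C:5]1(C)C`. Pairing C4 with C3 gives the other two. Path 4 is exo and ends at `C[C@@H]1[C@@H](CC#N)C(C)(C)CN1C`. Path 3 is endo and ends at `C[C@@H]1[C@H](CC#N)C(C)(C)CN1C`. The reference group for those names is the cyanomethyl group.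

One convention I fix now: bond orders are Wiberg bond orders in the IAO basis, at B3LYP-D3(BJ)/def2-SVP. My questions are plain. How far has each new bond come at each transition state? What barrier does each path show? Do the two new bonds of a path differ in length?

I start with the exo route of the opening pairing. It shows lengths of 2.56 Å for C4-C5 and 2.51 Å for C1-C3 at the transition state of path 2. C4-C5 stands at 19% of its change in bond order, and C1-C3 stands at 20% of its change in bond order. Its endo partner has lengths of 2.52 Å for C4-C5 and 2.51 Å for C1-C3 at the transition state of path 1. C4-C5 stands at 22% of its change in bond order, and C1-C3 stands at 22% of its change in bond order.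

Now the other pairing, exo route. I find lengths of 2.57 Å for C4-C3 and 2.52 Å for C1-C5 at the transition state of path 4. C4-C3 stands at 18% of its change in bond order, and C1-C5 stands at 21% of its change in bond order. The endo route there comes to lengths of 2.60 Å for C4-C3 and 2.46 Å for C1-C5 at the transition state of path 3. C4-C3 stands at 21% of its change in bond order, and C1-C5 stands at 24% of its change in bond order.

All four structures are in hand, and I turn to the energies. The setting, unless another is named: electronic energy, ωB97M-V/def2-TZVP//B3LYP-D3(BJ)/def2-SVP, the gas phase, with a barrier measured from the separated molecules. The calculation finds a barrier of -2.2 kcal/mol in electronic energy above the separated molecules at ωB97M-V/def2-TZVP//B3LYP-D3(BJ)/def2-SVP in the gas phase on path 2. Next comes a barrier of -2.8 kcal/mol in electronic energy above the separated molecules at ωB97M-V/def2-TZVP//B3LYP-D3(BJ)/def2-SVP in the gas phase on path 1. Then I have a barrier of -1.9 kcal/mol in electronic energy above the separated molecules at ωB97M-V/def2-TZVP//B3LYP-D3(BJ)/def2-SVP in the gas phase on path 4. The fourth route shows a barrier of -1.7 kcal/mol in electronic energy above the separated molecules at ωB97M-V/def2-TZVP//B3LYP-D3(BJ)/def2-SVP in the gas phase on path 3.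

I hold path 2 beside path 1. The barrier in electronic energy above the separated molecules at ωB97M-V/def2-TZVP//B3LYP-D3(BJ)/def2-SVP in the gas phase of path 2 and that of path 1 lie 0.6 kcal/mol apart, which counts as about the same. Path 1 and path 2 lie too close to name a winner. Now path 4 beside path 1. The barrier in electronic energy above the separated molecules at ωB97M-V/def2-TZVP//B3LYP-D3(BJ)/def2-SVP in the gas phase of path 4 and that of path 1 lie 0.9 kcal/mol apart, which counts as about the same. Then path 3 beside path 1. From path 1 to path 3 the barrier in electronic energy above the separated molecules at ωB97M-V/def2-TZVP//B3LYP-D3(BJ)/def2-SVP in the gas phase goes up by 1.1 kcal/mol, from -2.8 kcal/mol to -1.7 kcal/mol. Over all four routes I note a range of 1.1 kcal/mol between the lowest and the highest value of the barrier in electronic energy above the separated molecules at ωB97M-V/def2-TZVP//B3LYP-D3(BJ)/def2-SVP in the gas phase in the series.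

What of the whole reaction? I note a reaction energy on path 2 of -77.1 kcal/mol in electronic energy between the separate, relaxed molecules of the two sides at ωB97M-V/def2-TZVP//B3LYP-D3(BJ)/def2-SVP in the gas phase. Beside it stands a reaction energy on path 1 of -77.3 kcal/mol in electronic energy between the separate, relaxed molecules of the two sides at ωB97M-V/def2-TZVP//B3LYP-D3(BJ)/def2-SVP in the gas phase. Then comes a reaction energy on path 4 of -78.2 kcal/mol in electronic energy between the separate, relaxed molecules of the two sides at ωB97M-V/def2-TZVP//B3LYP-D3(BJ)/def2-SVP in the gas phase. The last route has a reaction energy on path 3 of -76.4 kcal/mol in electronic energy between the separate, relaxed molecules of the two sides at ωB97M-V/def2-TZVP//B3LYP-D3(BJ)/def2-SVP in the gas phase.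

Back to the transition states. Do the two new bonds of each path differ in length, and does one stand ahead of the other? C4-C5 at the transition state of path 2, 2.56 Å, is longer than C1-C3, 2.51 Å, and C1-C3 and C4-C5 are about equally far along at the transition state of path 2. C4-C5 at the transition state of path 1, 2.52 Å, and C1-C3, 2.51 Å, are about the same, and at the transition state of path 1, C1-C3 and C4-C5 are about equally far along. C1-C5 at the transition state of path 4, 2.52 Å, is shorter than C4-C3, 2.57 Å, and at the transition state of path 4, C1-C5 and C4-C3 are about equally far along. C4-C3 at the transition state of path 3, 2.60 Å, is longer than C1-C5, 2.46 Å, and at the transition state of path 3, C1-C5 and C4-C3 are about equally far along.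

Where do the four saddle points stand along their paths? The transition state is early in all four paths.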